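I start with the drawing, the methoxy member: `CC(C)/[CH:9]=[S+:7]/[O-:6].CO[C:5](C)=[CH2:8]>>CO[C@@:5]1(C)[C@H:9](C(C)C)[S:7][O:6][CH2:8]1`. The dipole part has an isopropyl group on C9. C9 is double-bonded to S7, S7 holds the formal positive charge, and O6 holds the formal negative one. The alkene has two different ends. C8 is a bare methylene end. C5 carries a methyl group and a methoxy group.

Now the other member: `CC(C)/[CH:9]=[S+:7]/[O-:6].C[C:5](C(F)F)=[CH2:8]>>CC(C)[C@H:9]1[S:7][O:6][CH2:8][C@:5]1(C)C(F)F`. I see one change. The methoxy group on C5 is replaced by a difluoromethyl group, and the methyl group stays. Two bonds form: C9-C5 and O6-C8. C9-S7 and C5-C8 each drop to a single bond. The product ring holds five atoms: C5, C9, S7, O6 and C8. The changed group therefore sits directly on a reacting atom, one that gains a bond.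

I have three open questions. What does this swap do to the barrier? What happens to the new bond at C5? What happens at the far end of the alkene?

I take the barrier now. The level is ωB97M-V/def2-TZVP//B3LYP-D3(BJ)/def2-SVP in the gas phase, the energies are given in electronic energy and a barrier is counted from the separated molecules, unless something else is named. From the methoxy member to the difluoromethyl member the barrier in electronic energy above the separated molecules at ωB97M-V/def2-TZVP//B3LYP-D3(BJ)/def2-SVP in the gas phase goes down by 7.9 kcal/mol, from 29.9 kcal/mol to 22.0 kcal/mol.

I turn to the two transition states. Each has a ring of five reacting atoms, and each is endo, with methyl as the reference group. By bond order is meant the Wiberg bond order in the IAO basis, by charge the IAO charge, at B3LYP-D3(BJ)/def2-SVP.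

I go to the changed atom. Its new bond is C9-C5. C9-C5 at the transition state of the methoxy member, 2.23 Å, is shorter than that bond at the transition state of the difluoromethyl member, 2.32 Å.

Now I look at the other new bond, O6-C8, and at the dipole's end atoms. The two members are about the same in the O6-C8 distance, the charge on C9 and the charge on O6, all at the transition state.

How evenly do the two new bonds change in each member? At the transition state of the methoxy member, O6-C8 and C9-C5 are about equally far along. At the transition state of the difluoromethyl member, O6-C8 and C9-C5 are about equally far along.

Where on the path does each transition state stand? The transition state of the methoxy member is central. The transition state of the difluoromethyl member is early.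

Where does the step end? The reaction energy in electronic energy between the separate, relaxed molecules of the two sides at ωB97M-V/def2-TZVP//B3LYP-D3(BJ)/def2-SVP in the gas phase for the difluoromethyl member, -33.2 kcal/mol, is lower than that for the methoxy member, -26.6 kcal/mol.

I come back to the alkene carbons and begin with the one bearing the swapped group. The charge on C5 at the transition state of the methoxy member, 0.17 e, is more positive than that at the transition state of the difluoromethyl member, -0.07 e. I move to its methylene neighbour. The charge on C8 at the transition state of the methoxy member, -0.23 e, is more negative than that at the transition state of the difluoromethyl member, -0.17 e.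

Does the charge on C8 go along with the barrier in this pair?

In this pair the lower barrier in electronic energy above the separated molecules at ωB97M-V/def2-TZVP//B3LYP-D3(BJ)/def2-SVP in the gas phase goes with the less negative charge on C8 at the transition state.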